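What is the barrier of this step, when one saddle point can be quoted as so many different numbers?

Start with the groups on the reacting atoms in `C[C:7](C)=[S+:3][O-:4].C[C:8]#[C:6]c1ccccc1F>>C[C:7]1(C)[S:3][O:4][C:8](C)=[C:6]1c1ccccc1F`. C7 carries two methyl groups and is double-bonded to S3, which carries O4. In the alkyne, C8 bears a methyl group and C6 bears a fluorophenyl ring. As drawn, from left to right, this step is a 1,3-dipolar cycloaddition of a sulfine (a thiocarbonyl oxide) to an alkyne. Two bonds form, C7-C6 and O4-C8, and the product ring holds five atoms: C7, S3, O4, C8 and C6. C7-S3 drops to a single bond, and C6-C8 drops to a double bond.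

Now think about cost. The forecaster reasoned that two fully substituted carbons meeting in the new carbon-carbon bond would add cost at the transition state. It thought the fluorine near C6 would add to that cost, and that the sulfine would be a dipole of limited reactivity. For the overall energy, the forecaster expected the trade of two pi bonds for two sigma bonds to pay strongly. It reasoned that the weak sulfur-oxygen bond of the ring would take some of that back. It thought the lost charge separation of the sulfine would do the same.

For the numbers, the level is ωB97M-V/def2-TZVP//B3LYP-D3(BJ)/def2-SVP in the gas phase and the energies are given in electronic energy, unless something else is named; a barrier is counted from the separated molecules. The saddle point stands at a 22.5 kcal/mol barrier in electronic energy above the separated molecules at ωB97M-V/def2-TZVP//B3LYP-D3(BJ)/def2-SVP in the gas phase. The blind forecast of 23.0 kcal/mol for the barrier in electronic energy above the separated molecules at ωB97M-V/def2-TZVP//B3LYP-D3(BJ)/def2-SVP in the gas phase came out 0.5 kcal/mol too high, which counts as a hit.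

Now change the kind of energy, one step at a time. Zero-point energy comes first, and the step then has a 23.6 kcal/mol barrier in electronic energy with zero-point energy above the separated molecules at ωB97M-V/def2-TZVP//B3LYP-D3(BJ)/def2-SVP in the gas phase. Enthalpy comes next, with a 22.9 kcal/mol barrier in enthalpy above the separated molecules at ωB97M-V/def2-TZVP//B3LYP-D3(BJ)/def2-SVP in the gas phase. The free energy brings a 37.5 kcal/mol barrier in free energy (harmonic, 1 atm) above the separated molecules at ωB97M-V/def2-TZVP//B3LYP-D3(BJ)/def2-SVP in the gas phase. A change of standard state gives a 35.7 kcal/mol barrier in free energy (harmonic, 1 M) above the separated molecules at ωB97M-V/def2-TZVP//B3LYP-D3(BJ)/def2-SVP in the gas phase.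

The treatment of low modes after Grimme gives each vibration an entropy between that of a harmonic oscillator and that of a free rotor, closer to the rotor the softer the vibration, while zero-point energy and enthalpy stay harmonic. With it the step has a 38.0 kcal/mol barrier in free energy (low modes after Grimme, 1 atm) above the separated molecules at ωB97M-V/def2-TZVP//B3LYP-D3(BJ)/def2-SVP in the gas phase. The same treatment with the other standard state gives a 36.1 kcal/mol barrier in free energy (low modes after Grimme, 1 M) above the separated molecules at ωB97M-V/def2-TZVP//B3LYP-D3(BJ)/def2-SVP in the gas phase.

Next, keep the structures and change the method. Side by side, on the geometries optimised at B3LYP-D3(BJ)/def2-SVP, the saddle point's and those of the minima on both sides, the barrier in electronic energy above the separated molecules in the gas phase comes to 12.0 kcal/mol at B3LYP-D3(BJ)/def2-SVP, 11.7 kcal/mol at B3LYP-D3(BJ)/6-31G(d), 20.9 kcal/mol at B3LYP-D3(BJ)/def2-TZVP, 20.1 kcal/mol at PBE0-D3(BJ)/def2-TZVP and 22.5 kcal/mol at ωB97M-V/def2-TZVP. Measured from the geometry's own level, going from B3LYP-D3(BJ)/def2-SVP to B3LYP-D3(BJ)/6-31G(d)//B3LYP-D3(BJ)/def2-SVP, in electronic energy in the gas phase, moves the barrier, counted from the separated molecules, by 0.2 kcal/mol, which counts as about the same. Going from B3LYP-D3(BJ)/def2-SVP to B3LYP-D3(BJ)/def2-TZVP//B3LYP-D3(BJ)/def2-SVP, in electronic energy in the gas phase, raises the barrier, counted from the separated molecules, by 8.9 kcal/mol. Going from B3LYP-D3(BJ)/def2-SVP to PBE0-D3(BJ)/def2-TZVP//B3LYP-D3(BJ)/def2-SVP, in electronic energy in the gas phase, raises the barrier, counted from the separated molecules, by 8.2 kcal/mol.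

Continuum models of a solvent come last. Going from the gas phase to a conductor-like polarizable continuum model of toluene at B3LYP-D3(BJ)/def2-SVP, in electronic energy, raises the barrier, counted from the separated molecules, by 2.4 kcal/mol, and going from the gas phase to the SMD (solvation model based on density) continuum model of toluene at B3LYP-D3(BJ)/def2-SVP, in electronic energy, raises the barrier, counted from the separated molecules, by 3.3 kcal/mol. Going from the gas phase to a conductor-like polarizable continuum model of acetonitrile at B3LYP-D3(BJ)/def2-SVP, in electronic energy, raises the barrier, counted from the separated molecules, by 4.5 kcal/mol, and going from the gas phase to the SMD (solvation model based on density) continuum model of acetonitrile at B3LYP-D3(BJ)/def2-SVP, in electronic energy, raises the barrier, counted from the separated molecules, by 4.8 kcal/mol.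

Finally, look at where the step leads. The path ends with a reaction energy in electronic energy between the minima at the two ends of the path at B3LYP-D3(BJ)/def2-SVP in the gas phase that comes to -44.8 kcal/mol. The step closes with a reaction energy in electronic energy between the minima at the two ends of the path at ωB97M-V/def2-TZVP//B3LYP-D3(BJ)/def2-SVP in the gas phase that comes to -39.2 kcal/mol. The two sides show a reaction energy in electronic energy between the separate, relaxed molecules of the two sides at ωB97M-V/def2-TZVP//B3LYP-D3(BJ)/def2-SVP in the gas phase that comes to -47.8 kcal/mol. The blind forecast of -33.0 kcal/mol for the reaction energy in electronic energy between the separate, relaxed molecules of the two sides at ωB97M-V/def2-TZVP//B3LYP-D3(BJ)/def2-SVP in the gas phase came out 14.8 kcal/mol too high.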